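In `N1([C@@H](CCC1=O)C(O)=O)Cc1[c:3]c(c(c(c1Br)Br)O)OC[CH:9]=[CH2:2]>>[CH:9]1[CH2:2][c:3]2c(c(c(c(c2OC1)O)Br)Br)CN1C(CC[C@H]1C(=O)O)=O`, the carbon labelled C3 belongs to a benzene ring and carries the unpaired electron. Its two ring neighbours each bear a substituent: one holds the oxygen atom of the allyl ether, the other a methylene group joined to a nitrogen atom. That nitrogen belongs to a five-membered lactam ring, with a carboxylic acid group on the ring carbon next to it. Further round the benzene ring stand two bromine atoms and a hydroxyl group. The allyl chain runs from the oxygen through a methylene group to C9, a carbon with one hydrogen, and C9 is double-bonded to the terminal methylene carbon C2.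

As drawn, the step is an attack of an aryl radical on an allyl group that closes a six-membered ring.

Comparing the two sides, C2-C3 forms and C2-C9 becomes a single bond. No drawn bond breaks. In the product the unpaired electron stands on C9, and C2 lies between C3 and C9 in the new ring. Three questions are open. How far apart are C2 and C3 in the transition state? How long is C2-C9 there? What is the barrier, and where does the step finish?

The calculation places C2-C3 at 2.33 Å at the saddle point, with C2-C9 at 1.34 Å in the transition structure beside it. The reactant shows a C2-C9 length of 1.32 Å at the path's start. The product has C2-C3 measuring 1.51 Å at the path's product end and C2-C9 at 1.48 Å at the end of the path.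

For the energies, gas-phase free energy (298 K, 1 atm, Grimme's treatment of low modes) is meant, counted from the starting minimum. The source of both energies and geometries is OrbMol v2, a neural network potential. The ring closure comes with a barrier that comes to 5.6 kcal/mol. Overall the calculation arrives at a reaction energy that comes to -38.0 kcal/mol from start to end of the path. The barrier belongs to a single initial conformer. The potential approximates ωB97M-V/def2-TZVPD.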